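In `Br[C:9]#[N+:7][O-:5]` the carbon C9 bears a bromine atom and a triple bond to N7, and N7 carries the terminal oxygen O5 with its formal negative charge. In `CC(=O)N(C)[C:6](C)=[CH2:8]` the double bond joins C8, a bare methylene end, to C6, which carries a methyl group and a nitrogen bearing a methyl group and an acetyl group. C6 holds no hydrogen, and C8 holds two.

Two pairings of these ends are possible, and each makes two new bonds. On the substituted carbon at oxygen path, `Br[C:9]#[N+:7][O-:5].CC(=O)N(C)[C:6](C)=[CH2:8]>>CC(=O)N(C)[C@:6]1(C)[O:5][N:7]=[C:9](Br)[CH2:8]1`, C9-C8 and O5-C6 form and the product is `CC(=O)N(C)[C@@:6]1(C)[CH2:8][C:9](Br)=[N:7][O:5]1`. On the substituted carbon at carbon path, C9-C6 and O5-C8 form and the product is `CC(=O)N(C)[C@@:6]1(C)[CH2:8][O:5][N:7]=[C:9]1Br`. Each product holds a five-membered ring. Around that ring, C6 has O5 and C8 as neighbours on the substituted carbon at oxygen path, and C9 and C8 on the other.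

The forecaster reasoned that the nitrogen on C6 would still pass lone-pair density into the alkene. It reasoned that C8 would then be the nucleophilic end and that C6 would best carry positive charge. The forecaster assumed that C9 would be the electrophilic end of the other molecule and that O5 would be its nucleophilic end. It thought that the bromine would sharpen the electrophilic character of C9. The matched pairing should therefore put C8 onto C9 and O5 onto C6. The forecaster expected that bringing C6 and the bromine-bearing C9 together would press the acetamido and methyl groups against the bromine, and that this would add to the barrier. The small oxygen end should be a comfortable partner for C6. The forecaster judged that both lines of argument would point the same way. The forecaster expected that the substituted carbon at oxygen path would have the lower barrier and that the gap would be clear.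

Unless the sentence names something else, read every energy as electronic energy at ωB97M-V/def2-TZVP on geometries from B3LYP-D3(BJ)/def2-SVP in the gas phase and every barrier as measured from the separated molecules. For the two barriers, the blind forecast that the substituted carbon at oxygen path would have the lower barrier holds: the barrier in electronic energy above the separated molecules at ωB97M-V/def2-TZVP//B3LYP-D3(BJ)/def2-SVP in the gas phase on the substituted carbon at carbon path, 15.7 kcal/mol, is higher than that on the substituted carbon at oxygen path, 10.5 kcal/mol. The blind forecast of 4.5 kcal/mol for the gap by which the substituted carbon at oxygen path would lie below the other, both barriers taken in electronic energy above the separated molecules at ωB97M-V/def2-TZVP//B3LYP-D3(BJ)/def2-SVP in the gas phase, came out 0.7 kcal/mol too small, which counts as a hit. Set side by side, the barrier in electronic energy above the separated molecules at ωB97M-V/def2-TZVP//B3LYP-D3(BJ)/def2-SVP in the gas phase of the substituted carbon at carbon path lies 5.2 kcal/mol above that of the substituted carbon at oxygen path. The substituted carbon at oxygen path is favoured over the substituted carbon at carbon path, of the paths computed.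

What do the two transition states look like? In each, the reacting atoms form a ring of five atoms. One optimised structure has lengths of 2.23 Å for C9-C8 and 2.75 Å for O5-C6 at the transition state of the substituted carbon at oxygen path, and the other has lengths of 2.27 Å for C9-C6 and 2.31 Å for O5-C8 at the transition state of the substituted carbon at carbon path. The progress of the new bonds needs a measure, and here bond orders are Wiberg bond orders in the IAO basis, at B3LYP-D3(BJ)/def2-SVP. The mean share of their change in bond order that the two forming bonds have made at the transition state of the substituted carbon at carbon path, 27%, is larger than that at the transition state of the substituted carbon at oxygen path, 19%. On the position along the path, the transition state is early in both paths. As for the balance between the two forming bonds, the synchronicity at the transition state of the substituted carbon at oxygen path, 0.62, is smaller than that at the transition state of the substituted carbon at carbon path, 0.97.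

At the product end of each path stand the rings drawn above, and the reaction energy in electronic energy between the separate, relaxed molecules of the two sides at ωB97M-V/def2-TZVP//B3LYP-D3(BJ)/def2-SVP in the gas phase on the substituted carbon at oxygen path, -61.4 kcal/mol, is lower than that on the substituted carbon at carbon path, -53.1 kcal/mol. The geometry optimisation itself supplies a second pair of barriers: the barrier in electronic energy above the separated molecules at B3LYP-D3(BJ)/def2-SVP in the gas phase on the substituted carbon at oxygen path, 4.5 kcal/mol, is lower than that on the substituted carbon at carbon path, 10.0 kcal/mol.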